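In `C[C:10](=[O:3])[C:7](c1ccco1)=[C:4]=[O:6].FC(F)(F)[CH:2]=[O:8]>>C[C:10]1=[C:7](c2ccco2)[C:4](=[O:6])[O:8][C@@H:2](C(F)(F)F)[O:3]1`, the bonds that have to be made are O3-C2 and C4-O8, while the other changes are changes of order among atoms that stay joined. As drawn, from left to right, this step is a [4+2] cycloaddition of an alpha-oxoketene with a carbonyl compound to a 1,3-dioxin-4-one.

The left-hand partner holds the ketene unit: C4 has a double bond to O6 and a double bond to C7, and it has no other neighbour. Besides C4, C7 carries two groups. One is a furan ring, attached through the ring carbon next to the furan oxygen. The other is an acetyl group, whose carbonyl carbon is C10 and whose carbonyl oxygen is O3, and C10 also bears a methyl group. The atoms O3, C10, C7 and C4 thus make an unbroken chain, with a double bond at O3-C10, a single bond at C10-C7 and a double bond at C7-C4. The right-hand partner is trifluoroacetaldehyde: C2 is its carbonyl carbon, with a double bond to O8, one hydrogen and a trifluoromethyl group.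

The two atoms of that carbonyl group bridge the ends of the chain. At one end, O3 binds C2, and O3-C2 forms. At the other end, C4 binds O8, and C4-O8 forms. In the same step, O3-C10 drops to a single bond, C10-C7 rises to a double bond, C7-C4 drops to a single bond and C2-O8 drops to a single bond. C4-O6 is drawn double on both sides of the arrow. Nothing is broken outright as drawn.

Around the atoms that gain a new bond, the groups are these: C2 carries the trifluoromethyl group directly, O3 sits next to the methyl-bearing C10, and C4 sits next to the furan-bearing C7. The drawn ends name the two forming bonds, and they give no measure of how far each has come at the saddle point; that takes the path from the saddle point down to both ends.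

The product holds a six-membered ring with two ring oxygens. Going round it, one meets C10, C7, C4, O8, C2 and O3, with the methyl group on C10, the furan ring on C7, O6 as the carbonyl oxygen on C4, and hydrogen and the trifluoromethyl group on C2, which is drawn with one defined configuration.

A bond's progress is the share made of its change in Wiberg bond order from end to end of the path; the energies, electronic, in the gas phase, at B3LYP-D3(BJ)/def2-SVP, count from the complex of the two partners. 7.3 kcal/mol is the barrier, -30.3 kcal/mol the reaction energy. The saddle point has O3-C2 at 2.04 Å (bond order 0.25) and C4-O8 at 2.16 Å (bond order 0.16). The 91 steps of its class, computed alike, have a median of 24% for how far the two forming bonds have come at the saddle point, and eight of ten lie between 21% and 31%; here it is 20% on the mean: this step lies at the lower edge of that span, within a point of its end. Halved at the median of their reaction energies, -23.1 kcal/mol, these steps show a median of 23% at the saddle points of the more downhill half and of 27% in the other half: in this class the bonds have come less far at the saddle points of the more downhill steps; this step is of the more downhill half. Three classes computed alike, in the order of their median reaction energies, each with that median and with the median of how far the bonds have come at its saddle points: a 1,3-dipolar cycloaddition of a nitrile sulfide to an alkyne, 357 steps: -75.0 kcal/mol, 18%; this step's class, 91 steps: -23.1 kcal/mol, 24%; a loss of carbon dioxide from a 1,3,4-oxathiazol-2-one to a nitrile sulfide, 144 steps: +8.4 kcal/mol, 62%. In this step's class the bonds have come within 7 points of the class's median in eight of ten or more of the steps: so much to allow for on a next step of the class; less far the more downhill that next step is.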